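`CC[C:3]1=[CH:2][CH2:4][C:7](=[O:6])[C@@H:8]1C>>CC/[C:3]([CH:2]=[CH2:4])=[CH:8]\C.[C-:7]#[O+:6]`

`CC(C)[C:3]1=[CH:2][CH2:4][C:7](=[O:6])[C@@H:8]1C>>CC(C)/[C:3]([CH:2]=[CH2:4])=[CH:8]\C.[C-:7]#[O+:6]`

The two reactions shown share their class: either one, taken from left to right as drawn, is a cheletropic loss of carbon monoxide from a cyclic ketone to a diene.

Same in the ethyl member and the isopropyl member: on the left stands a five-membered ring ketone, ring atoms C3, C2, C4, C7 and C8, with O6 double-bonded to C7, a ring double bond between C2 and C3, and a methyl group on the stereocentre C8. On the right stand two separate molecules: an open-chain diene and carbon monoxide, which holds C7 and O6. Two ring bonds are gone from the right-hand side: C4-C7 breaks and C8-C7 breaks. C7 is left bonded to O6 alone. The right-hand side has two new carbon-carbon double bonds: C4-C2 rises to a double bond, and C3-C8 rises to a double bond. C2-C3 drops to a single bond and links the two double bonds of the diene. C7-O6, double on the left, is drawn triple on the right, with a formal negative charge on C7 and a formal positive charge on O6. The one group that is changed is ethyl in the ethyl member and isopropyl in the isopropyl member, and it sits on C3 on both sides. C3 is an end of C3-C8 and of C2-C3, and it is next to C8, an end of the broken C8-C7.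

What is compared throughout is the electronic reaction energy in the gas phase; the four numbers rest on the structures optimised at B3LYP-D3(BJ)/def2-SVP; reaction energies are ranked with their signs, the more negative being the lower, and not ranked at 1.0 kcal/mol or less apart; both reaction energies are defined alike: the difference between the separate, relaxed molecules of the two sides, with the left-hand side subtracted.

At B3LYP-D3(BJ)/def2-SVP, 30.0 kcal/mol is computed as the reaction energy of the ethyl member, 33.0 kcal/mol as that of the isopropyl member, so that the ethyl member lies 3.0 kcal/mol lower.

The ethyl member has a reaction energy of 25.8 kcal/mol at ωB97M-V/def2-TZVP, the isopropyl member one of 29.3 kcal/mol, so that the ethyl member lies 3.5 kcal/mol lower.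

On paper, the isopropyl member's reaction forwards and the ethyl member's backwards add up to an exchange, whose energy is the isopropyl member's reaction energy less the ethyl member's.

Putting ωB97M-V/def2-TZVP in place of B3LYP-D3(BJ)/def2-SVP shifts the ethyl member's reaction energy by -4.2 kcal/mol and the isopropyl member's by -3.7 kcal/mol; the difference between the two changes by 0.5 kcal/mol, from +3.0 kcal/mol to +3.5 kcal/mol.

For this class the count runs over 320 pairs, which draw on 264 reactions: one reaction energy shifts by 4.5 kcal/mol and a pair's difference by 0.5 kcal/mol (median sizes); in eight pairs out of ten the difference changes by 1.1 kcal/mol at most; of 192 pairs with a lower member at B3LYP-D3(BJ)/def2-SVP, that member is still the lower at ωB97M-V/def2-TZVP in 148, the other one in none, and the call is too close in 44; this pair was itself counted.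

If a further pair from the class is to be judged, the difference at B3LYP-D3(BJ)/def2-SVP is kept as the estimate at ωB97M-V/def2-TZVP, with 1.1 kcal/mol either way covering eight cases out of ten; the lower member stays the lower in 148 of 192 pairs that can be ranked; single reaction energies are shifted at least twice as much, 4.5 kcal/mol against 0.5 kcal/mol in the median; the 1.1 kcal/mol reflects how the differences scatter, not how accurate either level is.

In this pair the difference changes by 0.5 kcal/mol, within the rule's 1.1 kcal/mol; at B3LYP-D3(BJ)/def2-SVP as at ωB97M-V/def2-TZVP, the lower reaction energy belongs to the ethyl member.

How often such an estimate holds was counted on some computed cases of the class; for further cases it may hold less often.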